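`N#CC[C:4](CC#N)=[S+:1][O-:2].C[C:7]#[C:5]Br>>C[C:7]1=[C:5](Br)[C:4](CC#N)(CC#N)[S:1][O:2]1`

`C1CC1[C:4](C1CC1)=[S+:1][O-:2].C[C:7]#[C:5]Br>>C[C:7]1=[C:5](Br)[C:4](C2CC2)(C2CC2)[S:1][O:2]1`

As drawn, from left to right, either reaction is a 1,3-dipolar cycloaddition of a sulfine (a thiocarbonyl oxide) to an alkyne.

In the cyanomethyl member and the cyclopropyl member alike, the alkyne partner is the same: C5 carries a bromine atom, C7 carries a methyl group, and a triple bond joins the two carbons. Each sulfine has a chain of three atoms, C4, S1 and O2, with C4-S1 drawn as a double bond, a positive formal charge on S1 and a negative one on O2. C4-C5 forms at one end of this chain and O2-C7 at the other, so the alkyne adds across C4 and O2. C4-S1 drops to a single bond. C5-C7, a triple bond in the alkyne, is a double bond in the product. As drawn, no bond breaks. The one change between the members sits on C4, an atom at which a new bond forms: in the cyanomethyl member C4 carries two cyanomethyl groups, each a methylene bearing a cyano group, and in the cyclopropyl member it carries two cyclopropyl groups, each bound through a carbon of its three-membered ring. Each product is a neutral five-membered ring of C4, S1, O2, C7 and C5, with bromine on C5, methyl on C7 and the member's two groups on C4.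

One set of geometries, from B3LYP-D3(BJ)/def2-SVP, serves both levels; two barriers that lie 1.0 kcal/mol or less apart count as too close to call; the two barriers have one kind of zero: the separated molecules; the numbers compared are electronic energies in the gas phase. At B3LYP-D3(BJ)/def2-SVP one finds a barrier of 10.3 kcal/mol for the cyanomethyl member and of 13.2 kcal/mol for the cyclopropyl member; between the two lies a gap of 2.9 kcal/mol, the cyanomethyl member being the lower. The cyanomethyl member comes to a barrier of 20.9 kcal/mol at ωB97M-V/def2-TZVP, the cyclopropyl member to one of 22.6 kcal/mol; the gap is 1.7 kcal/mol, and the lower barrier is the cyanomethyl member's. With the change of level the cyanomethyl member's barrier moves by +10.6 kcal/mol and the cyclopropyl member's by +9.4 kcal/mol; taken as the cyclopropyl member's barrier less the cyanomethyl member's, the gap is +2.9 kcal/mol at B3LYP-D3(BJ)/def2-SVP and +1.7 kcal/mol at ωB97M-V/def2-TZVP, a move of 1.2 kcal/mol. With 562 pairs of 457 reactions of this class counted, the sizes of the moves have these medians: 10.3 kcal/mol for a barrier, 0.5 kcal/mol for a gap; for eight of ten gaps the move is 1.1 kcal/mol or less; where the gap is called at B3LYP-D3(BJ)/def2-SVP, in 276 pairs, the order holds at ωB97M-V/def2-TZVP in 214, turns in none and is too close to call in 62; this pair is among those counted. If a further pair of this class is in question, the gap at B3LYP-D3(BJ)/def2-SVP stands for the gap at ωB97M-V/def2-TZVP, give or take 1.1 kcal/mol in eight cases of ten; a barrier by itself moves by 10.3 kcal/mol in the median, at least twice as far as a gap (0.5 kcal/mol); what is counted is how the change of level carries through a pair, not the error of either level. This pair's gap moves by 1.2 kcal/mol, beyond the 1.1 kcal/mol that eight of ten keep; the cyanomethyl member has the lower barrier at B3LYP-D3(BJ)/def2-SVP and at ωB97M-V/def2-TZVP alike: the order holds.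

How often such an estimate holds was counted on some computed cases of the class; for further cases it may hold less often.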